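Groups at the reacting atoms first, reading off `O=c1o[cH:8][cH:2][cH:6][cH:3]1.CC(=O)N(C)[C:4](C)=[CH2:5]>>CC(=O)N(C)[C@@:4]1(C)[C@H:8]2OC(=O)[C@H:3]([CH:6]=[CH:2]2)[CH2:5]1`: on the pyrone, C8 is bonded to the ring oxygen and C3 to the ring carbonyl carbon, while on the alkene, C4 bears a methyl group and the amide nitrogen, and C5 is a methylene end.

The step drawn here, read from left to right, is a Diels-Alder reaction of a 2-pyrone with an alkene.

The left-hand molecule is a six-membered ring of five carbons and one oxygen: the carbonyl carbon, the ring oxygen, then C8, C2, C6 and C3 in turn, each of those four carrying one hydrogen. The right-hand molecule is an open-chain amide, whose nitrogen carries a methyl group, an acetyl group and the alkene carbon C4.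

On the product side the two molecules are one. Two bonds form: C3-C5 and C8-C4. Nothing drawn breaks. C5-C4 drops to a single bond. C2-C8 and C3-C6 each drop to a single bond, and C6-C2 rises to a double bond.

The product is a bridged bicyclic lactone with C8 and C3 as its bridgeheads. Three bridges link them: the ring oxygen with the carbonyl carbon, C2 with C6, and C4 with C5. C8 ends up bonded to the ring oxygen, C2 and C4, and C3 to the carbonyl carbon, C6 and C5. The methyl group and the amide nitrogen on C4 stand next to the bridgehead C8, and the methylene carbon C5 stands next to the bridgehead C3.

Reaction energies are differences between the separate, relaxed molecules of the two sides; the two levels differ in how the energy is computed, not in the structures: the geometries are those of B3LYP-D3(BJ)/def2-SVP; all energies are electronic energies in the gas phase.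

At B3LYP/def2-SVP this step's reaction energy is -10.0 kcal/mol; at B3LYP-D3(BJ)/def2-SVP it is -21.1 kcal/mol: a shift of -11.1 kcal/mol.

Among the 317 steps counted for this class, shifts run from -12.2 kcal/mol to -8.8 kcal/mol in eight cases of ten, with a median of -10.4 kcal/mol; this step, one of those counted, lies inside that span.

Given a further step of the class, take 10.4 kcal/mol off the value at B3LYP/def2-SVP, and the result estimates that step's reaction energy at B3LYP-D3(BJ)/def2-SVP, allowing 1.8 kcal/mol, that span's farthest reach from its median; such a margin covers the move from one level to the other and says nothing of the error left at the second.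

For this step the rule yields -10.0 kcal/mol less 10.4 kcal/mol, that is -20.4 kcal/mol; the calculation at B3LYP-D3(BJ)/def2-SVP has -21.1 kcal/mol, 0.7 kcal/mol away, inside the margin.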